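`[CH2:3]=[S+:2][O-:1].C[C:7](C)=[CH:4]c1cccnc1`

You have two bonds to make, C3-C7 and O1-C4, in this reaction: `[CH2:3]=[S+:2][O-:1].C[C:7](C)=[CH:4]c1cccnc1>>C[C:7]1(C)[CH2:3][S:2][O:1][C@@H:4]1c1cccnc1`. The step drawn here, read from left to right, is a 1,3-dipolar cycloaddition of a sulfine (a thiocarbonyl oxide) to an alkene. What stands on the left? One molecule is the sulfine, a chain of three atoms. C3 is a methylene end, doubly bonded to S2; S2 carries the formal positive charge and O1 the formal negative charge. The other molecule is an alkene with C7 doubly bonded to C4. What sits on those two carbons? C7 bears two methyl groups. C4 bears one hydrogen and a pyridine ring, attached at a carbon that has one ring atom between it and the nitrogen. And on the right? You see one molecule, neutral as drawn, with a five-membered ring made of C7, C3, S2, O1 and C4. Which bonds are gone? As drawn, you lose no bond outright: C3-S2 drops to a single bond, and C7-C4 drops to a single bond. The formal charges on S2 and O1 are gone from the drawing as well. Look at C4 in the product: it is a stereocentre, drawn with one definite configuration, and it carries O1, C7, the hydrogen and the pyridine ring. Each reaction energy is taken between the separate, relaxed molecules of the two sides; the geometries come from B3LYP-D3(BJ)/def2-SVP and stay the same at both levels; the comparison is of electronic energies in the gas phase. This step's reaction energy is -34.5 kcal/mol at B3LYP/def2-SVP and -43.8 kcal/mol at B3LYP-D3(BJ)/def2-SVP; that is a shift of -9.3 kcal/mol. Within the class, over 512 counted steps, the shift has its median at -9.6 kcal/mol; -11.6 kcal/mol to -7.4 kcal/mol holds eight of ten; among those counted, this step lies inside that span. Given a further step of the class, the reaction energy at B3LYP-D3(BJ)/def2-SVP is estimated as the one at B3LYP/def2-SVP less 9.6 kcal/mol; the margin is 2.2 kcal/mol, as far as that span reaches from the median; such a margin covers the move from one level to the other and says nothing of the error left at the second. Applied to this step, the rule turns -34.5 kcal/mol into -44.1 kcal/mol (less 9.6 kcal/mol), against -43.8 kcal/mol at B3LYP-D3(BJ)/def2-SVP; the difference, 0.3 kcal/mol, is inside the margin. Oxidised sulfur needs a larger basis than def2-SVP. This step's reaction energy is better taken from ωB97M-V/def2-TZVP, which on the same geometries gives -36.0 kcal/mol.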